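`C[CH:6]=[C:5]=O.CC(C)(C)C[CH:7]=[O:9]`

I start with what hangs on the atoms that will react. In the ketene, C5 is the central carbon, double-bonded to C6 on one side and to its own oxygen on the other, and it bears no hydrogen. C6 is the end carbon and carries a methyl group and one hydrogen. In the aldehyde, C7 is the carbonyl carbon and O9 is its oxygen. C7 carries one hydrogen and a methylene, and that methylene carries a tert-butyl group.

The reaction as drawn is `C[CH:6]=[C:5]=O.CC(C)(C)C[CH:7]=[O:9]>>CC(C)(C)C[C@H:7]1[C@@H:6](C)[C:5](=O)[O:9]1`. Reading the two sides against each other, I can pair the atoms up. C6 ends up bonded to C7, and C5 ends up bonded to O9. Those are the two new bonds, C6-C7 and C5-O9, and they close a ring through C5, C6, C7 and O9. The double bond C6-C5 drops to a single bond, and the double bond C7-O9 drops to a single bond. The oxygen on C5 stays outside the ring as a carbonyl oxygen, which makes the product a lactone. The product as drawn has a four-membered ring of three carbons and one oxygen. The methyl group stays on C6, and the methylene with its tert-butyl group stays on C7, so these two substituents land on neighbouring ring carbons. The drawing gives C6 and C7 each a defined stereocentre in the product. Every atom of the ketene and of the aldehyde is in the lactone, each hydrogen on the carbon where it began.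

No structure was relaxed in a solvent: each number there rests on single points at the gas-phase geometries and is set against the gas phase; energies are electronic, at B3LYP-D3(BJ)/def2-SVP, the barrier counted from the complex of the two partners; 0.5 kcal/mol or less counts as about the same. The calculation gives this step a barrier of 26.0 kcal/mol in the gas phase. The conductor-like model lowers the barrier by 1.4 kcal/mol in acetonitrile and lowers it by 0.7 kcal/mol in toluene. A single methylene separates the tert-butyl group from C7. SMD lowers the barrier by 1.8 kcal/mol in acetonitrile and lowers it by 1.1 kcal/mol in toluene. C5 keeps its carbonyl oxygen in this step. The conductor-like model and SMD lie within 0.5 kcal/mol of each other in the barrier, for each solvent. Charges are IAO charges. The labelled atoms are C5 and C6 of the ketene and C7 and O9 of the aldehyde; C6-C7 and C5-O9 form, while C6-C5 and C7-O9 each drop to a single bond. At the transition state the labelled atoms bear about as much charge, signs aside, as at the reactant end of the path. Of every 100 steps computed alike whose labelled atoms bear about as much charge, signs aside, at the transition state, acetonitrile in the conductor-like model lowers the barrier in 54, leaves it about the same in 33 and raises it in 13: this step is one of the 54 with the lower barrier; in SMD acetonitrile lowers this step's barrier.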